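What does this step do to the bridged lactone, and how high is its barrier?

Start from the drawing, `CC1(C)[C@@H](Cl)[C@H:7]2[CH:5]=[CH:8][C@@H:2]1[C:4](=O)[O:3]2>>O=[C:4]=[O:3].CC1(C)[C@@H](Cl)[CH:7]=[CH:5][CH:8]=[CH:2]1`, and from what sits on the reacting atoms. C2 carries a hydrogen, the alkene carbon C8, the carbonyl carbon C4 and the ring carbon with the two methyl groups. C7 carries a hydrogen, the alkene carbon C5, the lactone oxygen O3 and the ring carbon with the chlorine. The step drawn here, read from left to right, is a retro-Diels-Alder loss of carbon dioxide from the bicyclic adduct of a 2-pyrone and an alkene.

The reactant has a six-membered carbocycle, and C2 and C7 are its bridgeheads, spanned by the lactone bridge of C4 and O3. Two bonds break, C2-C4 and C7-O3, and that bridge leaves as carbon dioxide. O3-C4 rises to a double bond, and C4 now bears two double bonds to oxygen. In the carbocycle, C2-C8 rises to a double bond, C5-C7 rises to a double bond, and C8-C5 drops to a single bond. The new diene runs from C2 through C8 and C5 to C7, and C2 and C7 each keep one hydrogen.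

On geometries from B3LYP-D3(BJ)/def2-SVP throughout: electronic energies in the gas phase, with barriers from the reactant at its lowest located minimum. The barrier of this step: 39.9 kcal/mol at M06-2X/def2-TZVP; 39.3 kcal/mol at ωB97M-V/def2-TZVP; the move, -0.6 kcal/mol. For that change the class's median is -0.5 kcal/mol over 244 steps computed alike; eight of ten lie between -0.7 kcal/mol and -0.2 kcal/mol; this step lies inside that span. Take the barrier at M06-2X/def2-TZVP of a next step computed alike and add the median of its class; the barrier at ωB97M-V/def2-TZVP should lie within 0.3 kcal/mol of that: it held in eight of ten or more of these steps. Taken as it is, this step's barrier at M06-2X/def2-TZVP misses the one at ωB97M-V/def2-TZVP by 0.6 kcal/mol; with the median added it reads 39.4 kcal/mol and misses by 0.1 kcal/mol: within the allowance. This step is itself among the 244 steps counted.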